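The ring of the sultine `CN(C)C(=O)[C:2]1=[C:8](C)[CH2:3][S@:9](=O)[O:7][CH2:6]1` has six atoms: C2, C8, C3, S9, O7 and C6. C2 carries the dimethylamide group and C8 a methyl group, and these two carbons share the ring's double bond. C3 is a methylene group between C8 and S9, C6 is a methylene group between C2 and O7, and S9 also carries an oxygen outside the ring.

The reaction as drawn is `CN(C)C(=O)[C:2]1=[C:8](C)[CH2:3][S@:9](=O)[O:7][CH2:6]1>>CN(C)C(=O)[C:2]([C:8](C)=[CH2:3])=[CH2:6].O=[S:9]=[O:7]`.

The step drawn here, read from left to right, is a retro-hetero-Diels-Alder loss of sulfur dioxide from a sultine to a diene.

In the drawing, C3-S9 breaks and C6-O7 breaks. C3-C8 rises to a double bond, C2-C6 rises to a double bond, O7-S9 rises to a double bond, and C8-C2 drops to a single bond.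

How high is the saddle point on this path, and what does a quoted figure for it refer to? Energies are given in electronic energy at ωB97M-V/def2-TZVP//B3LYP-D3(BJ)/def2-SVP in the gas phase and a barrier is counted from the reactant at its lowest located minimum, unless something else is named. On that footing the step faces a barrier of 23.2 kcal/mol in electronic energy above the reactant at its lowest located minimum at ωB97M-V/def2-TZVP//B3LYP-D3(BJ)/def2-SVP in the gas phase.

What becomes of that figure once the zero-point term enters? The saddle point then carries a barrier of 21.5 kcal/mol in electronic energy with zero-point energy above the reactant at its lowest located minimum at ωB97M-V/def2-TZVP//B3LYP-D3(BJ)/def2-SVP in the gas phase. The geometry's own method gives the shift directly: at B3LYP-D3(BJ)/def2-SVP in the gas phase, electronic energy with zero-point energy in place of electronic energy lowers the barrier, counted from the reactant at its lowest located minimum, by 1.7 kcal/mol.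

Where does enthalpy place the step? The thermal terms bring a barrier of 21.5 kcal/mol in enthalpy above the reactant at its lowest located minimum at ωB97M-V/def2-TZVP//B3LYP-D3(BJ)/def2-SVP in the gas phase.

And free energy? With every mode treated as harmonic, the calculation finds a barrier of 21.9 kcal/mol in free energy (harmonic, 1 atm) above the reactant at its lowest located minimum at ωB97M-V/def2-TZVP//B3LYP-D3(BJ)/def2-SVP in the gas phase.

How much rests on the treatment of the low modes? The Grimme treatment gives a barrier of 21.6 kcal/mol in free energy (low modes after Grimme, 1 atm) above the reactant at its lowest located minimum at ωB97M-V/def2-TZVP//B3LYP-D3(BJ)/def2-SVP in the gas phase. As a shift, at B3LYP-D3(BJ)/def2-SVP in the gas phase, free energy (low modes after Grimme, 1 atm) in place of electronic energy lowers the barrier, counted from the reactant at its lowest located minimum, by 1.6 kcal/mol.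

One choice remains open. The standard state of a free energy names the condition at which every species is taken to stand when that free energy is counted, and for a dissolved species this is a fixed concentration in place of a gas pressure. Does that choice move this barrier? The harmonic route arrives at a barrier of 21.9 kcal/mol in free energy (harmonic, 1 M) above the reactant at its lowest located minimum at ωB97M-V/def2-TZVP//B3LYP-D3(BJ)/def2-SVP in the gas phase. The Grimme route arrives at a barrier of 21.6 kcal/mol in free energy (low modes after Grimme, 1 M) above the reactant at its lowest located minimum at ωB97M-V/def2-TZVP//B3LYP-D3(BJ)/def2-SVP in the gas phase.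

Where does the step lead? Its products are the diene `C=C(C)C(=C)C(=O)N(C)C` and sulfur dioxide, `O=S=O`. The path shows a reaction energy of 7.9 kcal/mol in electronic energy between the minima at the two ends of the path at B3LYP-D3(BJ)/def2-SVP in the gas phase. The step closes with a reaction energy of 6.9 kcal/mol in electronic energy between the minima at the two ends of the path at ωB97M-V/def2-TZVP//B3LYP-D3(BJ)/def2-SVP in the gas phase.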